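The bromine is the one substituent on the chain of `Br[C:7]([CH:2]=[CH2:4])=[CH2:8]`. It sits on C7, an internal carbon of the chain C8, C7, C2, C4, and C2 next to it bears a hydrogen. The two ends of the chain, C8 and C4, are both methylene ends. C8 is bonded directly to the bromine-bearing carbon, while C4 is separated from it by C2. In `C[CH:5]=[O:1]` the carbonyl carbon C5 bears a methyl group and a hydrogen, and O1 bears no further group.

Which bonds can form? Each end of the carbonyl can pair with either end of the chain, and that gives the fork. The meta paths run `Br[C:7]([CH:2]=[CH2:4])=[CH2:8].C[CH:5]=[O:1]>>C[C@H:5]1[CH2:8][C:7](Br)=[CH:2][CH2:4][O:1]1`. Here C8-C5 forms and C4-O1 forms. The para paths run `Br[C:7]([CH:2]=[CH2:4])=[CH2:8].C[CH:5]=[O:1]>>C[C@H:5]1[CH2:4][CH:2]=[C:7](Br)[CH2:8][O:1]1`. Here C4-C5 forms and C8-O1 forms. In either case C5-O1 drops to a single bond, C7-C2 rises to a double bond, and C8-C7 and C2-C4 each drop to a single bond. The products, `C[C@H:5]1[CH2:8][C:7](Br)=[CH:2][CH2:4][O:1]1` on the meta side and `C[C@H:5]1[CH2:4][CH:2]=[C:7](Br)[CH2:8][O:1]1` on the para side, are rings of six atoms that differ in where the bromine-bearing carbon stands relative to O1.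

Each side then splits by name: endo meta and exo meta share one set of bonds, exo para and endo para the other. That makes four paths, and at each transition state the reacting atoms form a ring of six atoms.

What order should the four paths take? From the structures the forecaster reasoned that C5 was the electrophilic end of the carbonyl and O1 the nucleophilic end. It reasoned that the bromine would push electron density mostly onto C8. The forecaster thought that C8 would pair best with C5, with O1 closing onto C4. It expected that both meta paths would have barriers below both para paths. The forecaster reasoned that a methyl group would offer no stabilising overlap with the chain. Endo should then carry a small penalty in each pair, smaller than the gap between meta and para. The forecaster expected that the barriers would rise in the order exo meta, endo meta, exo para, endo para.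

Energies are given in electronic energy at ωB97M-V/def2-TZVP//B3LYP-D3(BJ)/def2-SVP in the gas phase, unless something else is named, and a barrier is counted from the separated molecules. On the order of the four barriers, the blind forecast that the barriers would rise in the order the exo meta path, the endo meta path, the exo para path and the endo para path does not hold: in rising order of the barrier in electronic energy above the separated molecules at ωB97M-V/def2-TZVP//B3LYP-D3(BJ)/def2-SVP in the gas phase: the endo meta path, 25.5 kcal/mol; the exo meta path, 26.8 kcal/mol, and the endo para path, 27.5 kcal/mol, about the same; the exo para path, 28.8 kcal/mol.

How far have the new bonds come at the transition states? Bond orders are Wiberg bond orders in the IAO basis, at B3LYP-D3(BJ)/def2-SVP. The transition state is central in all four paths.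

Take the endo meta path. C8-C5 stands at 47% of its change in bond order at the transition state of the endo meta path, and C4-O1 stands at 37% of its change in bond order. The two forming bonds have made 42% of their change in bond order on average, alongside a synchronicity of 0.87 at the transition state of the endo meta path.

The exo meta path comes next. C8-C5 stands at 45% of its change in bond order at the transition state of the exo meta path, and C4-O1 stands at 36% of its change in bond order. The two forming bonds have made 41% of their change in bond order on average, alongside a synchronicity of 0.88 at the transition state of the exo meta path.

On the para side the new bonds are different ones. C4-C5 stands at 46% of its change in bond order at the transition state of the endo para path, and C8-O1 stands at 40% of its change in bond order. The two forming bonds have made 43% of their change in bond order on average, alongside a synchronicity of 0.93 at the transition state of the endo para path.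

The last of the four is the exo para path. C4-C5 stands at 44% of its change in bond order at the transition state of the exo para path, and C8-O1 stands at 38% of its change in bond order. The two forming bonds have made 41% of their change in bond order on average, alongside a synchronicity of 0.93 at the transition state of the exo para path.

What lies between the two meta paths? The endo meta path is favoured over the exo meta path, of the paths computed, and the barrier in electronic energy above the separated molecules at ωB97M-V/def2-TZVP//B3LYP-D3(BJ)/def2-SVP in the gas phase of the exo meta path lies 1.3 kcal/mol above that of the endo meta path.

And across the fork in bonds? The barrier in electronic energy above the separated molecules at ωB97M-V/def2-TZVP//B3LYP-D3(BJ)/def2-SVP in the gas phase of the endo meta path lies 2.0 kcal/mol below that of the endo para path. Beside this stands a second gap: the barrier in electronic energy above the separated molecules at ωB97M-V/def2-TZVP//B3LYP-D3(BJ)/def2-SVP in the gas phase of the endo meta path lies 3.3 kcal/mol below that of the exo para path. The series as a whole spans a range of 3.3 kcal/mol between the lowest and the highest value of the barrier in electronic energy above the separated molecules at ωB97M-V/def2-TZVP//B3LYP-D3(BJ)/def2-SVP in the gas phase in the series.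

The calculation also carries a second set of barriers, one for each path. It holds a barrier on the endo meta path of 20.0 kcal/mol in electronic energy above the separated molecules at B3LYP-D3(BJ)/def2-SVP in the gas phase. Beside that stands a barrier on the exo meta path of 21.4 kcal/mol in electronic energy above the separated molecules at B3LYP-D3(BJ)/def2-SVP in the gas phase. The para side has a barrier on the endo para path of 22.0 kcal/mol in electronic energy above the separated molecules at B3LYP-D3(BJ)/def2-SVP in the gas phase. With it comes a barrier on the exo para path of 23.5 kcal/mol in electronic energy above the separated molecules at B3LYP-D3(BJ)/def2-SVP in the gas phase.

That leaves the two products and the energy of reaching them. In rising order of the reaction energy in electronic energy between the separate, relaxed molecules of the two sides at ωB97M-V/def2-TZVP//B3LYP-D3(BJ)/def2-SVP in the gas phase: the endo meta path, -28.6 kcal/mol, and the exo meta path, -28.5 kcal/mol, and the endo para path, -28.2 kcal/mol, and the exo para path, -28.2 kcal/mol, about the same.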